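What barrier does the step below have, and what does it allow a reader to say of a next step of its class?

The groups at the reacting atoms can be read off the reaction as drawn: `c1cc(C2CCCC2)c[c:5]([N+:8]#[C-:2])c1>>c1cc(C2CCCC2)c[c:5]([C:2]#[N:8])c1`.

The step drawn here, read from left to right, is a rearrangement of an isocyanide to a nitrile.

The molecule on the left is a benzene ring with two substituents, an isocyano group and a cyclopentyl group. The benzene ring has six carbons, and the cyclopentyl group is a saturated ring of five carbons, joined to the benzene ring by a single bond. In the reactant, C5 is a ring carbon that bears N8, and N8 bears C2, the terminal atom of the group. N8 carries a formal positive charge and C2 a formal negative charge, and a triple bond joins these two atoms. C2 carries no hydrogen. C5 has a ring CH on either side. One of these stands between C5 and the ring carbon that holds the cyclopentyl group, which places the two substituents meta to each other. The cyclopentyl group stands on neither of the atoms of the isocyano group, and none of its bonds changes.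

Two bonds change, one of each kind: C5-N8 breaks and C5-C2 forms. The ring carbon stays the same, and the group swaps the atom through which it is attached. In the product, C5 bears C2, C2 is triply bonded to a terminal N8, and neither atom has a formal charge: a cyano group now stands on the ring.

On geometries from B3LYP-D3(BJ)/def2-SVP throughout: electronic energies in the gas phase, with barriers from the reactant at its lowest located minimum.

This step's barrier is 42.1 kcal/mol at B3LYP-D3(BJ)/def2-SVP and 37.1 kcal/mol at ωB97M-V/def2-TZVP: it moves by -5.0 kcal/mol.

The class's own record, 192 steps computed alike: a median move of -5.0 kcal/mol, eight of ten from -5.7 kcal/mol to -4.8 kcal/mol: this step lies inside that span.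

The barrier at B3LYP-D3(BJ)/def2-SVP with the class's median added came within 0.7 kcal/mol of the barrier at ωB97M-V/def2-TZVP in eight of ten or more of these steps: allow for as much on a next step of the class.

For this step too the sum came within the allowance: 37.1 kcal/mol, 0.0 kcal/mol from its barrier at ωB97M-V/def2-TZVP.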